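In `[CH:7]#[N+:8][NH-:6]` a single hydrogen sits on C7 and a single hydrogen on N6, and N8 stands between these two atoms with no hydrogen of its own. C7 is joined to N8 by a triple bond, N8 carries the formal positive charge and N6 the formal negative charge, so the atoms at the two ends of this three-atom chain are C7 and N6. In `c1coc([C:5]#[N:4])n1` the cyano group consists of C5 and N4, joined by a triple bond; N4 is a terminal atom with no further group on it, and C5 is attached to the ring carbon that lies between the oxygen and the nitrogen of a five-membered ring. The step as drawn is `[CH:7]#[N+:8][NH-:6].c1coc([C:5]#[N:4])n1>>c1coc(-[c:5]2[nH:6][n:8][cH:7][n:4]2)n1`.

The step drawn here, read from left to right, is a 1,3-dipolar cycloaddition of a nitrile imine to a nitrile.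

Two bonds form, C7-N4 and N6-C5. Each joins one end of the three-atom chain to one end of the cyano group, so a new ring of five atoms appears in the drawing, made up of C7, N8, N6, C5 and N4. N6 keeps its hydrogen, C7 keeps its hydrogen, and the ring that holds the oxygen remains attached to C5. C7-N8 and N4-C5 are triple bonds on the left of the drawing and ring bonds on the right.

Energies and bond orders come next. The level is B3LYP-D3(BJ)/def2-SVP in the gas phase and the energies are given in electronic energy, unless something else is named; a barrier is counted from the complex of the two partners. Bond orders are Wiberg bond orders in the IAO basis.

The atom pairs to watch along the path are C7 with N4 and N6 with C5. In the calculation, 3% into the stretch of the path in which the bonds change, the electronic energy at B3LYP-D3(BJ)/def2-SVP in the gas phase stands at 6.8 kcal/mol above the complex of the two partners; C7-N4 is 2.66 Å long (bond order 0.06), N6-C5 is 2.46 Å long (0.08). Where on the path does the transition state lie? The transition state lies at 32% of the stretch of the path in which the bonds change. How high does it stand? The calculation gives a barrier of 10.2 kcal/mol in electronic energy above the complex of the two partners at B3LYP-D3(BJ)/def2-SVP in the gas phase. Beside it stands a barrier of 10.3 kcal/mol in electronic energy above the complex of the two partners at ωB97M-V/def2-TZVP//B3LYP-D3(BJ)/def2-SVP in the gas phase. How far have the bond changes come at that point? Judged by how far the bond changes have come at the transition state, 18% on average (under 40% early, over 60% late), the transition state is early; the per cent of the stretch says where it lies on the way, which is another measure. Along the path the bonds change in one stage.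

The same atom pairs, C7 with N4 and N6 with C5, are the ones to look at again. On the computed path, 76% into the stretch of the path in which the bonds change, the electronic energy at B3LYP-D3(BJ)/def2-SVP in the gas phase stands at 30.7 kcal/mol below the complex of the two partners; C7-N4 is 1.80 Å long (bond order 0.89), N6-C5 is 1.60 Å long (0.94). The point at 76% of that stretch is not the path's end: its energy stands 52.2 kcal/mol above the minimum at the product end of the path. The whole step comes with a -82.9 kcal/mol reaction energy in electronic energy between the minima at the two ends of the path at B3LYP-D3(BJ)/def2-SVP in the gas phase.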